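The trifluoromethyl member: `Br[C:2]#[N+:6][O-:1].FC(F)(F)[N:3]=[CH2:4]>>FC(F)(F)[N:3]1[C:2](Br)=[N:6][O:1][CH2:4]1`. The cyanomethyl member: `Br[C:2]#[N+:6][O-:1].N#CC[N:3]=[CH2:4]>>N#CC[N:3]1[C:2](Br)=[N:6][O:1][CH2:4]1`.

Each of the two reactions drawn here, read from left to right, is a 1,3-dipolar cycloaddition of a nitrile oxide to an imine.

What stays the same in both reactions is the nitrile oxide, a chain of O1, N6 and C2 with bromine on C2, a triple bond C2-N6, a formal positive charge on N6 and a formal negative charge on O1. The reacting part of its partner is also the same: an imine whose N3-C4 double bond ends in a methylene carbon, C4. In both reactions two bonds form, C2-N3 and O1-C4: the nitrile oxide carbon joins the imine nitrogen, and the nitrile oxide oxygen joins the methylene carbon. The drawing shows no bond that breaks. N3-C4 drops to a single bond, and C2-N6, drawn triple in the nitrile oxide, is drawn double in the product. The one group that is changed stands on N3: the trifluoromethyl member carries a carbon with three fluorines there, the cyanomethyl member a methylene carbon bearing a cyano group. N3 gains a bond in C2-N3, so the changed group sits directly on a reacting atom. Each product is a five-membered ring of N3, C2, N6, O1 and C4, with bromine on C2 and the group of its member on N3.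

The geometries come from B3LYP-D3(BJ)/def2-SVP for both levels; both members' barriers are counted from the separated molecules; at 1.0 kcal/mol or less a gap counts as too close to call; all barriers here are electronic energies in the gas phase. For the trifluoromethyl member the barrier at B3LYP-D3(BJ)/def2-SVP is 5.3 kcal/mol, for the cyanomethyl member it is 6.5 kcal/mol: the two lie 1.2 kcal/mol apart, and the trifluoromethyl member has the lower barrier. The trifluoromethyl member's barrier stands at 7.6 kcal/mol and the cyanomethyl member's at 8.8 kcal/mol at B3LYP-D3(BJ)/def2-TZVP; the gap is 1.2 kcal/mol, and the lower barrier is the trifluoromethyl member's. The change from B3LYP-D3(BJ)/def2-SVP to B3LYP-D3(BJ)/def2-TZVP moves the trifluoromethyl member's barrier by +2.3 kcal/mol and the cyanomethyl member's by +2.3 kcal/mol: taken as the cyanomethyl member's barrier less the trifluoromethyl member's, the gap is +1.2 kcal/mol before the change and after, the same to the tenth. Across 70 counted pairs of 61 reactions in this class, the same change of level moves a barrier by 3.1 kcal/mol in the median and a pair's gap by 0.6 kcal/mol, sizes without sign; eight of ten gaps move by 1.1 kcal/mol or less; the order that is called at B3LYP-D3(BJ)/def2-SVP, in 59 pairs, stands at B3LYP-D3(BJ)/def2-TZVP in 51, is turned round in none and is too close to call in 8; this pair is one of those counted. As for a further pair of this class, the gap at B3LYP-D3(BJ)/def2-SVP stands for the gap at B3LYP-D3(BJ)/def2-TZVP, give or take 1.1 kcal/mol in eight cases of ten; a barrier by itself moves by 3.1 kcal/mol in the median, at least twice as far as a gap (0.6 kcal/mol); these numbers leave aside how near either level comes to the truth. This pair's own move of the gap, 0.0 kcal/mol, lies within the 1.1 kcal/mol that covers eight cases of ten; and the order stands: the lower barrier is the trifluoromethyl member's at B3LYP-D3(BJ)/def2-SVP and at B3LYP-D3(BJ)/def2-TZVP.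

How often such an estimate holds was counted on some computed cases of the class; for further cases it may hold less often.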